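How far along its path does the saddle point of this step lie, and where does that stand among steps of its kind?

Let us take it slowly and start from the drawing: `C=C/[CH:6]=[N+:7](/C)[CH2-:8].NC(=O)[CH:2]=[CH2:4]>>C=C[C@H:6]1[N:7](C)[CH2:8][C@@H:2](C(N)=O)[CH2:4]1`. Look at the groups on the labelled atoms. C6 carries a vinyl group and one hydrogen, and it is doubly bonded to N7. N7 bears a methyl group and the formal positive charge. C8, on the other side of N7, carries two hydrogens and the formal negative charge. The three atoms C6, N7 and C8 thus make a chain with a vinyl group at one end and a methylene end at the other. In the second molecule, C2 carries a primary amide group and one hydrogen, and it is doubly bonded to C4, a methylene end with no other group on it.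

The step drawn here, read from left to right, is a 1,3-dipolar cycloaddition of an azomethine ylide to an alkene.

Now follow the labels across the arrow. Two bonds form, C6-C4 and C8-C2. Each end of the three-atom chain takes one carbon of the alkene. C6, the carbon with the vinyl group, meets C4, the carbon with two hydrogens. C8, the methylene end of the chain, meets C2, the carbon with the amide group. C4-C2 drops to a single bond, and so does C6-N7.

The product `C=C[C@@H:6]1[CH2:4][C@H:2](C(N)=O)[CH2:8][N:7]1C` holds a five-membered ring of one nitrogen and four carbons. Walk round it from the nitrogen and you pass N7, C8, C2, C4 and C6, and then you are back at N7. Every group stays on the atom that brought it: the vinyl group on C6, the methyl group on N7, the amide group on C2. C8 and C4 are the two ring methylenes. C4 stands between the two carbons that bear the vinyl and amide groups, and both of those carbons are stereocentres as drawn in the product. The vinyl group and the amide group come through the step as they were drawn on the left. The transition state of this step has the exo shape, with the amide carbonyl group s-trans to the reacting C4-C2 double bond.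

Counted from the complex of the two partners, the energies are electronic, at B3LYP-D3(BJ)/def2-SVP in the gas phase; how far a bond has come is measured by the share made of its change in Wiberg bond order from end to end of the path. The step has a barrier of 3.0 kcal/mol and a reaction energy of -46.5 kcal/mol. The saddle point has C6-C4 at 2.36 Å (bond order 0.29) and C8-C2 at 2.46 Å (bond order 0.25). At the saddle point the two forming bonds have come 24% of their way on the mean; its class, 258 steps computed alike, has a median of 27%, with eight of ten from 20% to 30%: this step lies inside that span. These steps split at their median reaction energy, -43.0 kcal/mol: the more downhill half has its saddle points at a median of 26%, the other half at 27%: in this class the two halves do not part clearly; this step is of the more downhill half. Taken class by class, 87 classes computed alike: the classes' saddle points lie at a median of 27% in the third with the most downhill median reaction energies (-107.9 kcal/mol to -31.5 kcal/mol), 39% in the middle third, 51% in the third at the uphill end (-9.5 kcal/mol to +39.7 kcal/mol); this step's class, at -43.0 kcal/mol, belongs to the first third; for related steps textbooks know this direction, the more downhill the earlier the saddle point, as the Hammond postulate. For steps of this kind the more reliable ωB97M-V/def2-TZVP puts the reaction energy about 9 kcal/mol lower than B3LYP-D3(BJ)/def2-SVP does, which would make it about -56 kcal/mol for this step. At ωB97M-V/def2-TZVP the median reaction energy for this step's class would be about -52 kcal/mol in place of -43.0 kcal/mol.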